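A: The forecaster's first look took in the whole step: `CC(=O)N(C)[C@]1(C)C[C@@H:4]2[N:2]=[N:5][C@H:1]1[CH:3]=[N:7]2>>CC(=O)N(C)[C@]1(C)C[CH:4]=[N:7][CH:3]=[CH:1]1.[N:5]#[N:2]`.

B: What can be read straight off the drawing?

A: N5 is bonded to C1, N2 is bonded to C4, and N5 and N2 are joined by a double bond as an azo bridge. A second bridge runs from C1 through C3 and N7 to C4, with a double bond between C3 and N7. The third bridge holds a methylene group and a quaternary carbon, and that carbon carries a methyl group and an acetamide group. C1-N5 and N2-C4 break, and N5 and N2 leave as dinitrogen. C1-C3 and C4-N7 rise to double bonds and N5-N2 to a triple bond, while N7-C3 drops to a single bond. The organic product keeps a six-membered ring.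

A: The step drawn here, read from left to right, is a retro-Diels-Alder loss of dinitrogen from the bicyclic adduct of an azine and an alkene.

B: What did the forecaster reason from those structures?

A: The forecaster reasoned that the great stability of dinitrogen should make the loss strongly exothermic. It argued that the bicyclic frame would also give up energy as it relaxed. The forecaster concluded that the transition state should be early, with both breaking bonds stretched only moderately.

B: And the height of the barrier?

A: The forecaster thought that the imine unit in the second bridge would lower the barrier, because the developing double bonds should be stabilised by conjugation. It expected a labile bridged azo compound that would lose nitrogen readily.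

B: Were the two breaking bonds expected to behave alike?

A: The quaternary carbon stands next to C1, and N7 stands next to C4. The forecaster reasoned that the quaternary carbon should slightly encourage cleavage of C1-N5. It reasoned that N7 should pull electron density and make rupture of N2-C4 a little more reluctant. The forecaster expected C1-N5 to be the longer of the two at the transition state.

B: Now the calculation. What motion carries the molecule over the saddle point?

A: The saddle point has a single imaginary frequency of 503i cm-1. Of the stretching of the two breaking bonds in the imaginary mode, C1-N5 makes up 52%, and of the stretching of the two breaking bonds in the imaginary mode, N2-C4 makes up 48%.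

B: And the distances?

A: The calculation starts from a C1-N5 distance of 1.51 Å at the reactant end of the path and an N2-C4 distance of 1.51 Å. The optimised structure then has a C1-N5 distance of 1.87 Å at the transition state. The forecast of 2.10 Å for C1-N5 was 0.23 Å too long. Its partner comes to an N2-C4 distance of 1.79 Å. The forecast of 2.02 Å for N2-C4 was 0.23 Å too long.

B: What does the bonding look like at that point?

A: Here bond orders are Wiberg bond orders in the IAO basis and charges are IAO charges, at B3LYP-D3(BJ)/def2-SVP. The bond order of C1-N5 at the transition state, 0.55, and that of N2-C4, 0.58, are about the same. The nitrogen pair has a bond order of 2.34 for N5-N2 at the transition state. The remaining ring bonds have a bond order of 1.26 for C1-C3, a bond order of 1.27 for C4-N7 and a bond order of 1.58 for N7-C3.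

B: How far along does that put the two breaking bonds?

A: C1-N5 has made 41% of its change in bond order, and N2-C4 has made 38% of its change in bond order. At the transition state, C1-N5 and N2-C4 are about equally far along. The two breaking bonds have made 39% of their change in bond order on average at the transition state. The path runs in one stage. On the placement of the saddle point along the path: the blind forecast that the transition state would be early holds: the transition state is early.

B: What about the energies, from one end of the path to the other?

A: Here energies are given in electronic energy at ωB97M-V/def2-TZVP//B3LYP-D3(BJ)/def2-SVP in the gas phase, unless something else is named, and a barrier is counted from the minimum at the reactant end of the path. The step comes out with a reaction energy of -33.8 kcal/mol in electronic energy between the minima at the two ends of the path at ωB97M-V/def2-TZVP//B3LYP-D3(BJ)/def2-SVP in the gas phase.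

B: How high is the barrier across the functionals?

A: The barrier in electronic energy above the minimum at the reactant end of the path in the gas phase, always with the saddle point and the minima on both sides as optimised at B3LYP-D3(BJ)/def2-SVP, comes to 8.1 kcal/mol at B3LYP-D3(BJ)/def2-SVP, 7.8 kcal/mol at B3LYP-D3(BJ)/6-31G(d), 10.1 kcal/mol at M06-2X/6-311+G(d,p), 11.9 kcal/mol at PBE0-D3(BJ)/def2-SVP and 11.3 kcal/mol at ωB97M-V/def2-TZVP. The blind forecast of 22.0 kcal/mol for the barrier in electronic energy above the minimum at the reactant end of the path at ωB97M-V/def2-TZVP//B3LYP-D3(BJ)/def2-SVP in the gas phase was 10.7 kcal/mol too high.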